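The bonds to make and to break can all be picked out by their labels in `CC(=O)[C:8]#[N+:5][O-:4].C[C:6]#[C:7]C=O>>CC(=O)[c:8]1[n:5][o:4][c:6](C)[c:7]1C=O`. As drawn, from left to right, this step is a 1,3-dipolar cycloaddition of a nitrile oxide to an alkyne. Two bonds have to be made: C8-C7 and O4-C6. Neither is there on the left, and each joins an atom of one molecule to an atom of the other. No bond has to break outright, as every atom keeps the neighbours it started with. What gives way is multiple bonding: C8-N5 and C7-C6 are triple bonds on the left and ring bonds on the right.

Now the two molecules. The nitrile oxide `CC(=O)[C:8]#[N+:5][O-:4]` is a straight run of C8, N5 and O4. N5 carries the formal positive charge and O4 the formal negative charge. C8 bears an acetyl group, which puts a ketone carbonyl directly on the carbon that has to react. The alkyne `C[C:6]#[C:7]C=O` is a short chain with a methyl group on C6 and a formyl group on C7, which puts an aldehyde carbonyl directly on C7. Neither alkyne carbon bears a hydrogen. The pairing as drawn joins O4 to the carbon with the methyl group and C8 to the carbon with the formyl group. At the saddle point, C8, N5, O4, C6 and C7 form a ring of five atoms.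

The product `CC(=O)[c:8]1[n:5][o:4][c:6](C)[c:7]1C=O` is a neutral isoxazole, and its new five-membered ring carries three substituents: the acetyl group on C8, the methyl group on C6 and the formyl group on C7.

Gas phase, electronic energies, barriers from the separated molecules; the geometries come from B3LYP-D3(BJ)/def2-SVP. Between B3LYP-D3(BJ)/def2-SVP and B3LYP-D3(BJ)/def2-TZVP this step's barrier moves by +2.2 kcal/mol: from 7.4 kcal/mol to 9.6 kcal/mol. That move has a median of +2.8 kcal/mol in its class (107 steps computed alike) and runs from +2.2 kcal/mol to +3.7 kcal/mol in eight of ten: this step lies at the lower edge of that span. For a next step of this class computed alike: add the class's median to the barrier at B3LYP-D3(BJ)/def2-SVP and allow for 0.9 kcal/mol: so near the sum came to the barrier at B3LYP-D3(BJ)/def2-TZVP in eight of ten or more of these steps. For this step the sum is 10.2 kcal/mol and the barrier at B3LYP-D3(BJ)/def2-TZVP 9.6 kcal/mol: 0.6 kcal/mol apart, within the allowance.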